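Start with what sits on the reacting atoms. The aldehyde `C[CH:2]=[O:9]` has a carbonyl carbon, C2, that carries a methyl group and a hydrogen and is double-bonded to O9. The enol `C[C:4](O)=[C:5](C)C` has a carbon-carbon double bond between C4 and C5. C4 bears a hydroxyl group and a methyl group, and C5 bears two methyl groups. The product `C[C@H:2]1[O:9][C@:4](C)(O)[C:5]1(C)C` is a ring of four atoms as drawn, with the oxygen as one ring member. To get there, C5-C2 forms and C4-O9 forms. The two double bonds of the partners are drawn as single bonds in the product.

What would one expect from these drawings alone? The forecaster reasoned that C5 should be the nucleophilic end of the enol, pushed by the hydroxyl oxygen through the double bond, and that C2 should be the electrophilic end of the aldehyde. It reasoned that the carbon-carbon bond should therefore be made ahead of the carbon-oxygen bond. The oxygen was expected to swing in only once charge had built up on it and on the hydroxyl-bearing carbon. The forecaster inferred that the path would run in two stages through one saddle point. With the second bond still open and the other only partly made, the saddle point should sit in the middle of the path. For the height, the forecaster argued that closing such a small ring thermally should be costly, that charge separation with nothing around to support it should add to the cost, and that the two methyl groups on C5 should get in the way. It thought that the hydroxyl hydrogen could lean on O9 and give some of this back.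

Now to the computed path. Two conventions come ahead of the numbers: bond orders are Wiberg bond orders in the IAO basis, and energies are given in electronic energy at B3LYP-D3(BJ)/def2-SVP in the gas phase, unless something else is named, and a barrier is counted from the complex of the two partners.

Look at the two gaps that have to close, near the reactant end. 1% into the stretch of the path in which the bonds change, the electronic energy at B3LYP-D3(BJ)/def2-SVP in the gas phase stands at 13.5 kcal/mol above the complex of the two partners; C5-C2 is 2.44 Å long (bond order 0.08), C4-O9 is 2.69 Å long (0.02).

The next place to look is the top of the profile, again at the same two contacts. 49% into that stretch the energy stands at 44.7 kcal/mol; C5-C2 is 1.74 Å long (bond order 0.67), C4-O9 is 2.30 Å long (0.22). On the location of that top, the blind forecast that the transition state would be central holds: judged by how far the bond changes have come, the transition state is central.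

Which of the two bonds is made ahead of the other? The forecast that C5-C2 would change before C4-O9 along the path holds: along the path C4-O9 lags behind C5-C2. As for the outline of the profile, the forecast that the path would run in two stages does not hold: the path has a single stage.

That leaves the height. The geometry level yields a barrier in electronic energy above the complex of the two partners at B3LYP-D3(BJ)/def2-SVP in the gas phase that comes to 44.7 kcal/mol. A single-point energy on the same geometries returns a barrier in electronic energy above the complex of the two partners at ωB97M-V/def2-TZVP//B3LYP-D3(BJ)/def2-SVP in the gas phase that comes to 42.6 kcal/mol. Regarding the height, the blind forecast of 33.0 kcal/mol for the barrier in electronic energy above the complex of the two partners at B3LYP-D3(BJ)/def2-SVP in the gas phase lies 11.7 kcal/mol under the calculated value.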